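Start with the groups on the reacting atoms in this step: `CC(C)[CH2:3][C:1]1([N+:4](=[O:9])[O-:5])CCCC1>>CC(C)[CH:3]=[C:1]1CCCC1.[N:4](=[O:9])[OH:5]`. As drawn, from left to right, this step is a five-centre loss of nitrous acid from a nitroalkane. What do you see at C1? It is a member of a cyclopentane ring, and it bears the nitro group through N4 and the side chain through C3. Next door, C3 is a methylene carbon: it holds H3, a second hydrogen and an isopropyl group. And the nitro group? N4 has a double bond to O9 and a single bond to O5, with a formal positive charge on N4 and a formal negative charge on O5. What stands on the right of the arrow? Two molecules. One is the alkene `CC(C)[CH:3]=[C:1]1CCCC1`, in which the ring carbon C1 is joined by a double bond to C3, and C3 holds the isopropyl group and one hydrogen. The other is nitrous acid, `[O:9]=[N:4][OH:5]`, with the former H3 on O5 and no formal charge on N4 or O5. Which bond is new? H3-O5 forms: H3 passes from C3 to O5. Which bonds are gone? H3-C3 breaks, and C1-N4 breaks. C3-C1 rises to a double bond. All energies are electronic energies in the gas phase; a reaction energy is the difference between the separate, relaxed molecules of the two sides; the two levels differ in how the energy is computed, not in the structures: the geometries are those of B3LYP-D3(BJ)/def2-SVP. From B3LYP-D3(BJ)/def2-SVP to ωB97M-V/def2-TZVP this step's reaction energy goes from 27.2 kcal/mol to 21.9 kcal/mol; that is a shift of -5.3 kcal/mol. Within the class, over 94 counted steps, the shift has its median at -5.3 kcal/mol; -6.1 kcal/mol to -4.4 kcal/mol holds eight of ten; this step is not among those counted; it lies inside that span. As to a further step of the class, the class's rule gives that step's reaction energy at ωB97M-V/def2-TZVP as the one at B3LYP-D3(BJ)/def2-SVP less 5.3 kcal/mol, with a margin of 0.9 kcal/mol (how far that span reaches from its median); that margin is on the change of level alone. On this step 27.2 kcal/mol less 5.3 kcal/mol gives 21.9 kcal/mol, which is the value computed at ωB97M-V/def2-TZVP to the tenth; taken over unchanged, the value at B3LYP-D3(BJ)/def2-SVP would lie 5.3 kcal/mol from the one at ωB97M-V/def2-TZVP.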